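What has to be known first is what sits on each atom that must react. In `C1C[N+:1]([O-:6])=[CH:5]C1.CO[C:7](C)=[CH2:4]>>CO[C@@:7]1(C)[C@H:5]2CCC[N:1]2[O:6][CH2:4]1`, C7 carries a methyl group and a methoxy group, and C4 is a plain methylene end. On the other side, C5 bears one hydrogen and lies in a five-membered ring with N1, and O6 sits on N1. As drawn, from left to right, this step is a 1,3-dipolar cycloaddition of a nitrone to an alkene. Partner A is `[O-:6][N+:1]1=[CH:5]CCC1`, which bears N1, C5 and O6, and partner B is `[CH2:4]=[C:7](C)OC`, which bears C4 and C7.

Which bonds have to change? The new bonds C5-C7 and O6-C4 form, and C5-N1 and C7-C4 each drop to a single bond. The drawing alone gives no lengths and no energies.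

What could be foreseen from the structures? The forecaster reasoned that C4 would be the nucleophilic end of partner B. It expected O6-C4 to develop ahead of C5-C7, with the methoxy group stabilising the positive character left on C7. The forecaster argued that C5-C7 would trail because C7 was becoming a quaternary centre. It guessed a length for each of the two forming bonds at the transition state. The forecaster judged that the quaternary centre and a poor match of frontier orbital coefficients would add to the cost of the step.

Now the test of those lengths. The optimised exo structure has C5-C7 at 2.15 Å and O6-C4 at 2.04 Å at the transition state. Endo and exo go by the alkene's methyl group here, and not by its ether group. The forecast of 2.35 Å for C5-C7 came out 0.20 Å too long. On the carbon-oxygen distance, the forecast of 2.05 Å for O6-C4 came out 0.01 Å too long, which counts as a hit.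

A distance alone leaves a sceptic asking how far each bond has come. The bond orders are of Wiberg's kind, in the IAO basis and the charges are IAO charges, at B3LYP-D3(BJ)/def2-SVP. C5-C7 has covered 43% of the way to its product bond order at the transition state, and O6-C4 has covered 42% of the way to its product bond order. The bond order of C5-C7 at the transition state, 0.40, and that of O6-C4, 0.40, are about the same. The calculation assigns a synchronicity of 0.98 at the transition state. The blind forecast that O6-C4 would be further along than C5-C7 at the transition state stays open: the calculation does not settle it.

And the two bonds that must give up their double character? The saddle point retains a bond order of 1.30 for C5-N1 at the transition state and a bond order of 1.44 for C7-C4. Where on the path does this structure stand? The transition state is central, and along the path the bonds change in one stage.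

Which partner gives electrons? The calculation places a net charge of 0.02 e on partner A at the transition state and a net charge of -0.02 e on partner B at the transition state.

What remains to be known is the cost of the step. Unless something else is named, barriers are counted from the separated molecules and given in free energy (low modes after Grimme, 1 M), in the gas phase, at ωB97M-V/def2-TZVP//B3LYP-D3(BJ)/def2-SVP. How much does each partner pay to bend into shape? The electronic distortion energy of partner A at B3LYP-D3(BJ)/def2-SVP in the gas phase, 17.3 kcal/mol, is smaller than that of partner B, 19.6 kcal/mol. In the calculation, the 17.3 kcal/mol of electronic energy to distort partner A, the 19.6 kcal/mol of electronic energy to distort partner B and the electronic interaction energy of -21.9 kcal/mol between them add up to the barrier of 15.0 kcal/mol in electronic energy above the separated molecules at B3LYP-D3(BJ)/def2-SVP in the gas phase.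

How high is the step in free energy? The calculation arrives at a 33.3 kcal/mol barrier at ωB97M-V/def2-TZVP//B3LYP-D3(BJ)/def2-SVP in the gas phase, in free energy (low modes after Grimme, 1 M), above the separated molecules. The blind forecast of 25.0 kcal/mol for the barrier in free energy (low modes after Grimme, 1 M) above the separated molecules at ωB97M-V/def2-TZVP//B3LYP-D3(BJ)/def2-SVP in the gas phase came out 8.3 kcal/mol too low.

Where does the step end? The calculation closes it with a -9.0 kcal/mol reaction energy at ωB97M-V/def2-TZVP//B3LYP-D3(BJ)/def2-SVP in the gas phase, in free energy (low modes after Grimme, 1 M), between the separate, relaxed molecules of the two sides.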